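Let us put the two molecules side by side on the board: `[N-:2]=[N+:7]=[N:9][C:3](=O)[CH2:5]COc1ccccc1` and `[N-:2]=[N+:7]=[N:9][C:3](=O)[CH2:5]CC(F)F`. In both, the carbonyl carbon C3 carries the azide through N9 and is bonded to the methylene carbon C5. C5 is bonded to a second methylene carbon, and the two molecules differ only in what sits on that carbon. The phenoxy member has the oxygen of its phenoxy group there, and the difluoromethyl member has its difluoromethyl group. The varied group therefore sits one carbon out from C5, on no atom that gains or loses a bond.

Now we read the reaction itself: `O=[C:3]([N:9]=[N+:7]=[N-:2])[CH2:5]COc1ccccc1>>[N:2]#[N:7].O=[C:3]=[N:9][CH2:5]COc1ccccc1`. C5-N9 forms, C5-C3 breaks and N9-N7 breaks. The carbon C5 moves from C3 to N9, and dinitrogen leaves behind an isocyanate.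

What should a group do from one carbon away? The forecaster pictured the moving carbon donating electron density toward the nitrogen in a bridged transition state. The forecaster reasoned that anything draining density from C5 would make this harder. The forecaster expected the two fluorines to make the difluoromethyl group a strong sink whose pull would still reach C5. The forecaster thought the phenoxy oxygen would be a softer sink. It reasoned that the oxygen lone pairs and the ring could offer some stabilization through space. It concluded that the phenoxy member would have the lower barrier. The forecaster judged that a group off the migrating carbon would act remotely, and it guessed a figure for the gap.

The level is ωB97M-V/def2-TZVP//B3LYP-D3(BJ)/def2-SVP in the gas phase and the energies are given in electronic energy, unless something else is named; a barrier is counted from the reactant at its lowest located minimum. Turning to the barriers, the blind forecast that the phenoxy member would have the lower barrier holds: the barrier in electronic energy above the reactant at its lowest located minimum at ωB97M-V/def2-TZVP//B3LYP-D3(BJ)/def2-SVP in the gas phase for the difluoromethyl member, 28.4 kcal/mol, is higher than that for the phenoxy member, 27.1 kcal/mol. The barrier in electronic energy above the reactant at its lowest located minimum at ωB97M-V/def2-TZVP//B3LYP-D3(BJ)/def2-SVP in the gas phase of the difluoromethyl member lies 1.3 kcal/mol above that of the phenoxy member. On the gap itself, the blind forecast of 1.5 kcal/mol for the gap by which the phenoxy member would lie below the other, both barriers taken in electronic energy above the reactant at its lowest located minimum at ωB97M-V/def2-TZVP//B3LYP-D3(BJ)/def2-SVP in the gas phase, came out 0.2 kcal/mol too large, which counts as a hit.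

Now we go to the saddle points and take the bonds one at a time. The bond orders are of Wiberg's kind, in the IAO basis and the charges are IAO charges, at B3LYP-D3(BJ)/def2-SVP. C5 stands beside the carbon that carries the varied group. The bond to look at next is C5-N9, set beside N9-N7, the bond that releases dinitrogen. At the transition state of the phenoxy member, N9-N7 is further along than C5-N9, and at the transition state of the difluoromethyl member, C5-N9 is less advanced than N9-N7. We move on to the other bond at C5, the one that breaks. At the transition state of the phenoxy member, N9-N7 is further along than C5-C3, and at the transition state of the difluoromethyl member, C5-C3 is less advanced than N9-N7.

Where do these saddle points sit on the path? The transition state is early in both members. And what of the overall progress and the charges on the reacting atoms? The two members are about the same in the mean share of their change in bond order that the three forming and breaking bonds have made, the charge on C5, the charge on C3, the charge on N9, the charge on N7 and the synchronicity, all at the transition state.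

We turn to the products, dinitrogen and the isocyanate in each member: the reaction energy in electronic energy between the separate, relaxed molecules of the two sides at ωB97M-V/def2-TZVP//B3LYP-D3(BJ)/def2-SVP in the gas phase for the difluoromethyl member, -51.2 kcal/mol, is higher than that for the phenoxy member, -54.4 kcal/mol. We close the board with the barriers once again: the barrier in electronic energy above the reactant at its lowest located minimum at B3LYP-D3(BJ)/def2-SVP in the gas phase for the difluoromethyl member, 37.3 kcal/mol, is higher than that for the phenoxy member, 35.6 kcal/mol.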